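The groups at the reacting atoms can be read off the drawing: `COC(=O)[c:3]1c(=O)o[cH:6][cH:8][cH:4]1.C1CC1[CH:2]=[CH2:5]>>COC(=O)[C@:3]12C(=O)O[C@H:6]([CH:8]=[CH:4]1)[CH2:5][C@@H:2]2C1CC1`.

In the six-membered ring of the pyrone, C3 carries the methyl ester group, is bonded to the ring carbonyl carbon and bears no hydrogen. C6 bears one hydrogen and is bonded to the ring oxygen. C4 and C8 lie between these two atoms, and each bears one hydrogen. In the alkene, C2 bears the cyclopropyl group and one hydrogen, and C5 is a methylene end.

The step drawn here, read from left to right, is a Diels-Alder reaction of a 2-pyrone with an alkene.

Which atoms of the ring react with the alkene? C3 and C6 do. They are the two ends of the chain of ring carbons C3, C4, C8, C6, which is drawn with the double bonds C3-C4 and C8-C6 joined by the single bond C4-C8.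

Which end of the alkene meets which ring atom? C3-C2 forms, joining the carbon with the ester group to the carbon with the cyclopropyl group. C6-C5 forms, joining the carbon next to the ring oxygen to the methylene end.

What becomes of the double bonds? C3-C4 drops to a single bond, as do C8-C6 and C2-C5. C4-C8 rises to a double bond.

What is new in the product, `COC(=O)[C@:3]12[CH:4]=[CH:8][C@H:6]([CH2:5][C@@H:2]1C1CC1)OC2=O`? A six-membered carbon ring is new, closed by the two new bonds. C3 and C6 are now bridgeheads, and the carbonyl carbon and ring oxygen form a third bridge between them. C3 now has four carbon neighbours, and C6 has two carbon neighbours, the ring oxygen and one hydrogen.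

In this class two molecules meet at the saddle point; its barriers here are measured from the separated molecules, at B3LYP-D3(BJ)/def2-SVP, on that level's own geometries and harmonic frequencies, each gas ideal at 1 atm, 298.15 K. Three terms lead from the electronic barrier to the free energy of activation: zero-point energy, thermal enthalpy, and minus the temperature times the entropy, each as a change. For this step the calculation gives 12.6 kcal/mol in electronic energy and 28.1 kcal/mol in free energy: its correction is +15.5 kcal/mol. Two molecules become one unit at the saddle point, so free motion turns into vibration: the entropy term alone comes to +14.8 kcal/mol. 180 steps of the class are counted: their median correction is +15.5 kcal/mol, and four of five run from +14.8 kcal/mol to +16.3 kcal/mol; this step's correction lies inside that range. A margin of 0.8 kcal/mol around the electronic barrier plus 15.5 kcal/mol took in at least four in five of these steps: keep it for a further step. 12.6 kcal/mol plus 15.5 kcal/mol makes 28.1 kcal/mol; computed: 28.1 kcal/mol; the gap, 0.0 kcal/mol, lies inside the margin.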